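`C[C:9](C)=[N+:4]=[N-:8].C[C:3](C)=[CH:6]C(=O)C(F)(F)F`

The question is how high the barrier of this step is, and what each kind of energy makes of that one saddle point.

The ring of five atoms in which the bonds change runs through C9, N4, N8, C3 and C6, in `C[C:9](C)=[N+:4]=[N-:8].C[C:3](C)=[CH:6]C(=O)C(F)(F)F>>C[C:9]1(C)[N:4]=[N:8][C:3](C)(C)[CH:6]1C(=O)C(F)(F)F`. The step drawn here, read from left to right, is a 1,3-dipolar cycloaddition of a diazo compound to an alkene.

C9 carries two methyl groups and is the carbon end of the diazo group, with N4 in the middle and N8 as the terminal atom. C3 carries two methyl groups as well, and C6 carries one hydrogen and the carbonyl group, which bears a trifluoromethyl group. Two bonds form: C9-C6 and N8-C3. C6-C3 drops to a single bond, and C9-N4 drops to a single bond. The product is a ring of five atoms with a nitrogen-nitrogen double bond. In the transition state, the carbonyl group is s-cis to the reacting C6-C3 double bond.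

How high does the saddle point stand above the two separated molecules? Does that height stay put when the bare electronic energy gives way to zero-point energy, enthalpy and free energy? What does the treatment of low modes do, and what does the standard state do?

For all that comes next, the level is ωB97M-V/def2-TZVP//B3LYP-D3(BJ)/def2-SVP in the gas phase, the energies are given in electronic energy and a barrier is counted from the separated molecules, unless something else is named. Starting from the bare electronic energy, the calculation finds a 6.9 kcal/mol barrier above the separated molecules, in electronic energy at ωB97M-V/def2-TZVP//B3LYP-D3(BJ)/def2-SVP in the gas phase.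

Zero-point energy is the first term to come in, and with it the saddle point has an 8.8 kcal/mol barrier above the separated molecules, in electronic energy with zero-point energy at ωB97M-V/def2-TZVP//B3LYP-D3(BJ)/def2-SVP in the gas phase. At B3LYP-D3(BJ)/def2-SVP in the gas phase, electronic energy with zero-point energy in place of electronic energy raises the barrier, counted from the separated molecules, by 1.9 kcal/mol.

The next kind is enthalpy, which brings a 7.8 kcal/mol barrier above the separated molecules, in enthalpy at ωB97M-V/def2-TZVP//B3LYP-D3(BJ)/def2-SVP in the gas phase. At B3LYP-D3(BJ)/def2-SVP in the gas phase, enthalpy in place of electronic energy moves the barrier, counted from the separated molecules, by 0.9 kcal/mol: the two values count as about the same.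

Free energy comes next, and its harmonic form gives a 23.1 kcal/mol barrier above the separated molecules, in free energy (harmonic, 1 atm) at ωB97M-V/def2-TZVP//B3LYP-D3(BJ)/def2-SVP in the gas phase. At B3LYP-D3(BJ)/def2-SVP in the gas phase, free energy (harmonic, 1 atm) in place of electronic energy raises the barrier, counted from the separated molecules, by 16.2 kcal/mol.

The treatment of low modes is the next choice, and the saddle point then carries a 23.2 kcal/mol barrier above the separated molecules, in free energy (low modes after Grimme, 1 atm) at ωB97M-V/def2-TZVP//B3LYP-D3(BJ)/def2-SVP in the gas phase.

The standard state is the final choice. For a dissolved species, the standard state is the reference concentration at which its free energy is counted. With that reference, the harmonic treatment shows a 21.2 kcal/mol barrier above the separated molecules, in free energy (harmonic, 1 M) at ωB97M-V/def2-TZVP//B3LYP-D3(BJ)/def2-SVP in the gas phase. The treatment of low modes shows a 21.3 kcal/mol barrier above the separated molecules, in free energy (low modes after Grimme, 1 M) at ωB97M-V/def2-TZVP//B3LYP-D3(BJ)/def2-SVP in the gas phase. At B3LYP-D3(BJ)/def2-SVP in the gas phase, free energy (harmonic, 1 M) in place of electronic energy raises the barrier, counted from the separated molecules, by 14.3 kcal/mol.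

The remaining question is where the step leads. The step shows a reaction energy that comes to -32.0 kcal/mol between the minima at the two ends of the path, in electronic energy at ωB97M-V/def2-TZVP//B3LYP-D3(BJ)/def2-SVP in the gas phase. It also shows a reaction energy that comes to -20.5 kcal/mol between the minima at the two ends of the path, in electronic energy at B3LYP-D3(BJ)/def2-SVP in the gas phase.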